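Note to self: keep this one straight from the drawing alone. Groups on the reacting atoms, read off `C[Se@@:3]([CH2:1][C:2](c1ccc(F)cc1)=[CH2:9])=[O:8]`, which goes to `C[Se:3][O:8][CH2:9][C:2](c1ccc(F)cc1)=[CH2:1]`: Se3 carries a methyl group and O8, and its remaining substituent is the methylene carbon C1. C1 has two hydrogens and is joined to C2. C2 carries a phenyl ring with a fluorine para to the point of attachment, and it is double-bonded to C9. C9 is a plain methylene end with two hydrogens. O8 is bonded to selenium alone in the reactant. Both sides are drawn with no formal charges, and the reactant's selenium carries a stereo mark in the drawing.

As drawn, from left to right, this step is a [2,3]-sigmatropic rearrangement of an allylic sulfoxide or selenoxide (the Mislow-Evans type).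

Now the bookkeeping, atom by atom. The reactant is an allylic selenoxide, with the chain running O8, Se3, C1, C2, C9. The two ends of that chain are the atoms that meet: C9-O8 forms, so the oxygen ends up on the methylene end of the carbon unit. C1-Se3 breaks, so selenium parts from the carbon that held it. One bond forms and one breaks, and three others change order in the same step. C2-C1 rises to a double bond. C9-C2 drops to a single bond. The carbon-carbon double bond has therefore moved within the three-carbon unit, and C1 is the methylene end in the product. Se3-O8 drops to a single bond, and the oxygen now bridges selenium and carbon.

The product is a selenenate ester, an isomer of the reactant. Its chain reads: methyl group, Se3, O8, C9, C2. C2 keeps the fluorophenyl group throughout, so the aryl ring stays on the central carbon of the unit. The methyl group stays on selenium. Neither of those two groups has a bond on the list of changes, and the selenium in the product carries no stereo mark as drawn. At the saddle point the reacting atoms C1, C2, C9, O8 and Se3 form a ring of five atoms.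

At B3LYP-D3(BJ)/def2-SVP in the gas phase: electronic energies, counted from the minimum at the reactant end of the path; a bond's progress is the share made of its change in Wiberg bond order between the path's two ends. 7.7 kcal/mol is the barrier, -19.8 kcal/mol the reaction energy. At the saddle point C9-O8 measures 2.12 Å (bond order 0.33) and C1-Se3 measures 2.49 Å (bond order 0.43). At the saddle point the two forming and breaking bonds have come 38% of their way on the mean; its class, 43 steps computed alike, has a median of 45%, with eight of ten from 39% to 48%: this step lies at the lower edge of that span, within a point of its end. Of these steps the half with a reaction energy of -10.6 kcal/mol or under has its saddle points at a median of 42%, the other half at 47%: in this class the bonds have come less far at the saddle points of the more downhill steps; this step is of the more downhill half. Its class beside two others computed alike, in the order of their median reaction energies; each gives that median and the median of how far the bonds have come at the saddle points: a Curtius rearrangement, 205 steps: -47.6 kcal/mol, 34%; this step's class, 43 steps: -10.6 kcal/mol, 45%; a retro-hetero-Diels-Alder loss of carbon dioxide from a 3,6-dihydro-2-pyranone to a diene, 482 steps: -0.4 kcal/mol, 53%. On a next step of this step's class allow for 6 points to either side of the class's median: eight of ten or more of its steps lie within that; less far the more downhill that next step is. With the geometries unchanged, a better level, ωB97M-V/def2-TZVP, gives this step a barrier of 15.6 kcal/mol and a reaction energy of -15.5 kcal/mol. At ωB97M-V/def2-TZVP the median reaction energy for this step's class would be about -2 kcal/mol in place of -10.6 kcal/mol. At ωB97M-V/def2-TZVP the median reaction energy for the Curtius rearrangement would be about -56 kcal/mol in place of -47.6 kcal/mol.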